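Start with me at the reactant end of the path, with the open chain on the board. The reaction as drawn is `CC(=O)[C:2](/[CH:4]=[N:6]/C)=[N+:1]=[N-:9]>>CC(=O)[c:2]1[cH:4][n:6](C)[n:9][n:1]1`. As drawn, from left to right, this step is a ring closure of an alpha-diazoimine to a 1,2,3-triazole.

Read the left side with me. C2 carries the acetyl group and is tied to C4 by a single bond. C4 bears one hydrogen and is joined to N6 by a double bond, and N6 carries the methyl group. C2 is also doubly bonded to N1, and N1 is doubly bonded to N9, with a formal plus charge on N1 and a formal minus charge on N9.

Now the right side. The product is drawn with a five-membered ring. Go round it and you meet C2, C4, N6, N9 and N1. What has happened to the substituents? Nothing you can see: the acetyl group stays on C2, the hydrogen on C4 and the methyl group on N6. Which bond is new? N6 and N9 are apart on the left and bonded on the right, so N6-N9 forms. The bonds C4-C2, N6-C4 and N1-N9 stand on both sides, and on the right each of them is a ring bond.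

Two conventions come next. By bond order is meant the Wiberg bond order in the IAO basis, by charge the IAO charge. Likewise, unless something else is named, an energy here is an electronic energy at B3LYP-D3(BJ)/def2-SVP in the gas phase, and a barrier is counted from the minimum at the reactant end of the path.

Keep your eye on the pair N6 and N9. In the calculation, 1% into the stretch of the path in which the bonds change, the electronic energy at B3LYP-D3(BJ)/def2-SVP in the gas phase stands at 4.8 kcal/mol above the minimum at the reactant end of the path; N6-N9 is 2.68 Å long (bond order 0.11).

Now for the saddle point. Where does the transition state lie? The transition state lies at 32% of the stretch of the path in which the bonds change. Judged by how far the bond changes have come, the transition state is early.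

How high is that pass? The calculation gives a barrier in electronic energy above the minimum at the reactant end of the path at B3LYP-D3(BJ)/def2-SVP in the gas phase that comes to 6.5 kcal/mol. Beside it stands a barrier in electronic energy above the minimum at the reactant end of the path at ωB97M-V/def2-TZVP//B3LYP-D3(BJ)/def2-SVP in the gas phase that comes to 8.6 kcal/mol.

How many stages does the path take? The path runs in one stage.

Back to the new bond. At which point of the stretch does N6-N9 reach the midpoint of its change? N6-N9 reaches half of its change at 64% of the stretch of the path in which the bonds change.

Take N6 and N9 once more. On this path, 75% into the stretch of the path in which the bonds change, the electronic energy at B3LYP-D3(BJ)/def2-SVP in the gas phase stands at 0.0 kcal/mol above the minimum at the reactant end of the path; N6-N9 is 1.75 Å long (bond order 0.79).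

The point at 75% of that stretch is not the path's end: its energy stands 19.4 kcal/mol above the minimum at the product end of the path. The step has a -19.4 kcal/mol reaction energy in electronic energy between the minima at the two ends of the path at B3LYP-D3(BJ)/def2-SVP in the gas phase.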